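`C[C:8](=[S:4])[O:7][c:6]1cccc(-c2ccoc2)c1`

Question: how high is the barrier of the step below, and how does the quoted number change with the kind of energy and the starting point of the count?

The reacting ring carbon C6 belongs to a benzene ring and carries O7. A furan ring stands on the same benzene ring, meta to C6. O7 is bonded to C8, and C8 bears a methyl group and a double bond to S4. The step as drawn is `C[C:8](=[S:4])[O:7][c:6]1cccc(-c2ccoc2)c1>>C[C:8]([S:4][c:6]1cccc(-c2ccoc2)c1)=[O:7]`. In the drawing, C6-S4 forms and C6-O7 breaks, while O7-C8 rises to a double bond and C8-S4 drops to a single bond. As drawn, from left to right, this step is a 1,3 shift of an aryl group from oxygen to sulfur in O-aryl thiono compounds.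

Two questions are open. How high is the saddle point on the way from O7 to S4, and which number deserves the name of the barrier? Energies are given in electronic energy at ωB97M-V/def2-TZVP//B3LYP-D3(BJ)/def2-SVP in the gas phase and a barrier is counted from the reactant at its lowest located minimum, unless something else is named. The calculation assigns this step a 43.9 kcal/mol barrier at ωB97M-V/def2-TZVP//B3LYP-D3(BJ)/def2-SVP in the gas phase, in electronic energy, above the reactant at its lowest located minimum.

That is the starting kind of energy, and the others stand beside it. Zero-point energy is the vibrational energy that a molecule retains at absolute zero. With this term included, the step carries a 42.2 kcal/mol barrier at ωB97M-V/def2-TZVP//B3LYP-D3(BJ)/def2-SVP in the gas phase, in electronic energy with zero-point energy, above the reactant at its lowest located minimum. For the correction alone, going from electronic energy to electronic energy with zero-point energy at B3LYP-D3(BJ)/def2-SVP in the gas phase lowers the barrier, counted from the reactant at its lowest located minimum, by 1.7 kcal/mol. Next comes enthalpy, with a 42.1 kcal/mol barrier at ωB97M-V/def2-TZVP//B3LYP-D3(BJ)/def2-SVP in the gas phase, in enthalpy, above the reactant at its lowest located minimum. Free energy is the next kind, and the harmonic treatment gives a 42.5 kcal/mol barrier at ωB97M-V/def2-TZVP//B3LYP-D3(BJ)/def2-SVP in the gas phase, in free energy (harmonic, 1 atm), above the reactant at its lowest located minimum. The treatment of low modes is a further choice, and it gives a 42.3 kcal/mol barrier at ωB97M-V/def2-TZVP//B3LYP-D3(BJ)/def2-SVP in the gas phase, in free energy (low modes after Grimme, 1 atm), above the reactant at its lowest located minimum. The standard state remains to be changed. The harmonic treatment then gives a 42.5 kcal/mol barrier at ωB97M-V/def2-TZVP//B3LYP-D3(BJ)/def2-SVP in the gas phase, in free energy (harmonic, 1 M), above the reactant at its lowest located minimum. With the low modes treated as before, the step has a 42.3 kcal/mol barrier at ωB97M-V/def2-TZVP//B3LYP-D3(BJ)/def2-SVP in the gas phase, in free energy (low modes after Grimme, 1 M), above the reactant at its lowest located minimum.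

From where is the barrier counted? The step starts from one molecule, and the path has a minimum at its reactant end. In the calculation, the step has a 43.9 kcal/mol barrier at ωB97M-V/def2-TZVP//B3LYP-D3(BJ)/def2-SVP in the gas phase, in electronic energy, above the minimum at the reactant end of the path.

Where does the step lead? The step shows a -10.7 kcal/mol reaction energy at B3LYP-D3(BJ)/def2-SVP in the gas phase, in electronic energy, between the minima at the two ends of the path. The step has a -11.7 kcal/mol reaction energy at ωB97M-V/def2-TZVP//B3LYP-D3(BJ)/def2-SVP in the gas phase, in electronic energy, between the minima at the two ends of the path.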